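Methyl groups stand on each of the three nitrogen atoms of the left-hand molecule and on one alkene carbon of the right-hand molecule, as the reaction drawn with its labels has it: `C/[N:9]=[N+:2](\C)[N-:7]C.C[CH:8]=[CH2:6]>>C[N:9]1[N:2](C)[N:7](C)[C@@H:8](C)[CH2:6]1`. As drawn, from left to right, this step is a 1,3-dipolar cycloaddition of an azimine to an alkene.

The azimine is an open chain of three nitrogen atoms, N9, N2 and N7, linked in that order. N9 is joined to N2 by a double bond, and N2 is joined to N7 by a single bond. The formal charges lie on the chain: N2 carries the positive one, N7 carries the negative one, and N9 carries none. Each nitrogen atom bears one methyl group, so the middle atom N2 has three neighbours and each end atom has two. No hydrogen stands on any of the three.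

The alkene is propene, and its double bond joins C8 to C6. C8 is the substituted end: it bears the methyl group and one hydrogen. C6 is the methylene end, with two hydrogens and no other group.

The two ends of the chain meet the two ends of the alkene. The new bond N9-C6 forms between the nitrogen end that carries the double bond and the methylene end. The new bond N7-C8 forms between the formally negative nitrogen and the carbon that bears the methyl group. In the same step, N9-N2 drops to a single bond and C6-C8 drops to a single bond. The drawing thus shows two bonds forming and none breaking outright.

The product is a saturated ring of five atoms, three nitrogen atoms in a row and then two carbon atoms. It runs N9, N2, N7, C8, C6 and back to N9. All four methyl groups stand where they stood, on N9, N2, N7 and C8, and the product carries no formal charge. C8 now bears hydrogen, the methyl group, N7 and C6, and the drawing gives one configuration at that centre. The transition state is endo, with the reacting atoms forming a ring of five atoms.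

Energies are electronic, at B3LYP-D3(BJ)/def2-SVP in the gas phase, counted from the complex of the two partners; how far a bond has come means the share made of its change in Wiberg bond order between the path's two ends. 23.0 kcal/mol up to the saddle point, -21.7 kcal/mol from end to end of the path. The saddle point has N9-C6 at 2.10 Å (bond order 0.42) and N7-C8 at 2.14 Å (bond order 0.40). At the saddle point the two forming bonds have come 42% of their way on the mean; its class, 45 steps computed alike, has a median of 39%, with eight of ten from 35% to 41%: this step lies at the upper edge of that span, within a point of its end. Cut in two at their median reaction energy, -26.9 kcal/mol, these steps part so: the more downhill half has its saddle points at a median of 38%, the other half at 40%: in this class the bonds have come less far at the saddle points of the more downhill steps; this step is of the less downhill half. Three classes, computed alike and ordered by their median reaction energies, each with that median and, behind it, the median of how far the bonds have come at its saddle points: a 1,3-dipolar cycloaddition of an azide to an alkyne, 145 steps: -66.6 kcal/mol, 22%; this step's class, 45 steps: -26.9 kcal/mol, 39%; a [2+2] cycloreversion of a cyclobutanone to a ketene and an alkene, 32 steps: +22.7 kcal/mol, 52%. In this step's class the bonds have come within 4 points of the class's median in eight of ten or more of the steps: so much to allow for on a next step of the class; less far the more downhill that next step is.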